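Start with what the drawings allow. Two five-membered rings, `CC1=CC=CC1` and `COC1=CC=CC1`, meet the same partner, `C#CC#N`. For the methyl member the labelled reaction is `C[C:3]1=[CH:8][CH:9]=[CH:4]C1.N#C[C:7]#[CH:2]>>C[C@:3]12C[C@H:4]([CH:9]=[CH:8]1)[CH:2]=[C:7]2C#N`. Two bonds form, C3-C7 and C4-C2, while C8-C9 rises to a double bond, C2-C7 drops from a triple to a double bond, and C3-C8 and C9-C4 each drop to a single bond. C3 carries the methyl group in one member and the methoxy group in the other, and that one group is all that separates the two reactions. The varied group therefore stands directly on a reacting atom, one that gains a bond. Its new partner, C7, carries the cyano group. C4 and C2, at the other new bond, carry hydrogen.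

What has to be known? Does a change on C3 touch the barrier at all, and in which direction? Does it reach only C3-C7, or C4-C2 as well? And where does each reaction end?

The barrier needs a stated convention: barriers are counted from the separated molecules; unless something else is named they are given in electronic energy, in the gas phase, at ωB97M-V/def2-TZVP//B3LYP-D3(BJ)/def2-SVP. On that footing, from the methyl member to the methoxy member the barrier in electronic energy above the separated molecules at ωB97M-V/def2-TZVP//B3LYP-D3(BJ)/def2-SVP in the gas phase goes down by 2.4 kcal/mol, from 15.7 kcal/mol to 13.3 kcal/mol.

One number for each member leaves the transition states unseen, and they need a measure of their own: by bond order is meant the Wiberg bond order in the IAO basis, by charge the IAO charge, at B3LYP-D3(BJ)/def2-SVP. In both members the reacting atoms form a ring of six atoms at the transition state. Where on the path does that point stand? The transition state is early in both members.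

The bond to ask about now is C3-C7, which starts at the atom holding the varied group. Is it the one further along? At the transition state of the methyl member, C4-C2 is further along than C3-C7, and at the transition state of the methoxy member, C3-C7 is less advanced than C4-C2. Do the two members differ in how far each bond has come, or in the charges at the unsubstituted end? The two members are about the same in the share of its change in bond order that C3-C7 has made, the share of its change in bond order that C4-C2 has made, the charge on C4 and the charge on C2, all at the transition state.

That leaves the atoms of C3-C7. On the atom holding the varied group, the charge on C3 at the transition state of the methyl member, 0.07 e, is more negative than that at the transition state of the methoxy member, 0.26 e. At the other end of that bond the calculation has -0.12 e on C7 at the transition state of the methyl member and -0.14 e on C7 at the transition state of the methoxy member.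

Where does each member end? The products are `C[C@]12C=C[C@H](C=C1C#N)C2` and `CO[C@@]12C=C[C@@H](C=C1C#N)C2`. The reaction energy in electronic energy between the separate, relaxed molecules of the two sides at ωB97M-V/def2-TZVP//B3LYP-D3(BJ)/def2-SVP in the gas phase for the methyl member, -40.6 kcal/mol, is lower than that for the methoxy member, -37.1 kcal/mol.

One question remains: how far does the effect on the barrier hang on the level of calculation? The barrier in electronic energy above the separated molecules at B3LYP-D3(BJ)/def2-SVP in the gas phase for the methyl member, 7.1 kcal/mol, is higher than that for the methoxy member, 5.5 kcal/mol.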